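Begin at the reactant end of the path, where every bond stands as drawn, and trust the drawing for connectivity alone. The step as drawn is `Cc1ccc([N+:4](=[CH2:6])[CH-:5]/[CH:1]=[CH:2]/C)cc1>>Cc1ccc([N:4]2[CH2:6][C@@H:2](C)[CH:1]=[CH:5]2)cc1`. The step drawn here, read from left to right, is a 1,5-electrocyclisation of a C-vinyl azomethine ylide.

Read the reactant atom by atom. N4 carries the methyl-bearing aryl ring and the formal positive charge. It is doubly bonded to C6, a methylene end, and singly bonded to C5, which bears the formal negative charge. C5 is joined to C1, and C1 is doubly bonded to C2, which carries a methyl group. That makes an open chain of five atoms: C6, N4, C5, C1, C2. In the drawn product the same five atoms make up a five-membered ring, the formal charges on N4 and C5 are gone, and C2 is a stereocentre.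

The drawing also says what has to change. C6-C2 forms, and this new bond closes the ring. N4-C6 drops to a single bond, C1-C2 drops to a single bond, and C5-C1 rises to a double bond. Distances and energies have to come from the calculation.

For what comes next, unless the sentence names something else, read every energy as electronic energy at B3LYP-D3(BJ)/def2-SVP in the gas phase and every barrier as measured from the minimum at the reactant end of the path. For the bonds, the charges are IAO charges and the bond orders are of Wiberg's kind, in the IAO basis. Along the path the bonds change in one stage.

Look hard at C6 and C2 on the climb. How far apart do they stand, and at what cost? The point at 25% of the stretch of the path in which the bonds change has an electronic energy at B3LYP-D3(BJ)/def2-SVP in the gas phase of 7.7 kcal/mol above the minimum at the reactant end of the path, with 2.69 Å for C6-C2 (bond order 0.29).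

How high is the barrier to closing C6-C2? The calculation finds an 8.9 kcal/mol barrier above the minimum at the reactant end of the path, in electronic energy at B3LYP-D3(BJ)/def2-SVP in the gas phase. Beside it stands an 8.2 kcal/mol barrier above the minimum at the reactant end of the path, in electronic energy at ωB97M-V/def2-TZVP//B3LYP-D3(BJ)/def2-SVP in the gas phase.

Where does the transition state lie on the stretch? 41% of the stretch of the path in which the bonds change lies before the transition state.

And how much of C6-C2 exists at that saddle point? Early or late is judged here by the bond order: the forming bond has come 31% of its way at the transition state (early under 40%, late over 60%), which makes it early; the place on the way, in per cent of the stretch, is a second measure.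

At what point is C6-C2 half changed? C6-C2 is half changed at 55% of the stretch of the path in which the bonds change.

Past the saddle point, what separates C6 from C2, and where does the energy stand against the reactant end? The point at 76% of the stretch of the path in which the bonds change has an electronic energy at B3LYP-D3(BJ)/def2-SVP in the gas phase of 2.3 kcal/mol below the minimum at the reactant end of the path, with 2.03 Å for C6-C2 (bond order 0.81). From the point at 76% of that stretch the energy has 39.0 kcal/mol yet to fall to the minimum at the product end of the path. In the calculation the step has a reaction energy of -41.3 kcal/mol between the minima at the two ends of the path, in electronic energy at B3LYP-D3(BJ)/def2-SVP in the gas phase.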